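The step as drawn is `Cc1cc[nH:8][c:9](=[O:5])c1.[OH2:4]>>Cc1cc[n:8][c:9]([OH:5])c1.[OH2:4]`. On the left, a six-membered ring holds N8 with H8 on it. Next to N8 stands C9, which carries O5 by a double bond. A methyl group sits on the ring, one ring carbon away from C9. The second molecule is water, with O4 bearing H4.

As drawn, from left to right, this step is a tautomerisation by a 1,3-proton shift over one relay molecule.

Partner A is `Cc1cc[nH:8][c:9](=[O:5])c1`, which bears O5, H8, N8 and C9, and partner B is `[OH2:4]`, which bears H4 and O4.

Which bonds have to change? H8 moves from N8 to O4, and H4 moves from O4 to O5. So H8-O4 and O5-H4 form, while H8-N8 and O4-H4 break. On the right, N8 has lost its hydrogen, O5 carries the former H4, and C9-O5 drops to a single bond.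

Does all this happen in a single passage, or does an intermediate lie on the way? The path runs in one stage.

How long are the breaking bonds at the outset, and what has become of all four bonds at the saddle point? The start of the path has an H8-N8 distance of 1.02 Å at the reactant end of the path and an O4-H4 distance of 0.99 Å. The saddle point, with a single imaginary frequency of 1043i cm-1, shows lengths of 1.33 Å for H8-O4 and 1.08 Å for O5-H4 and 1.20 Å for H8-N8 and 1.41 Å for O4-H4 at the transition state.

How far has each bond come in its change? The charges are IAO charges and the bond orders are of Wiberg's kind, in the IAO basis, at B3LYP-D3(BJ)/ma-def2-SVP (with p functions on hydrogen). On the forming side, O5-H4 stands at 72% of its change in bond order at the transition state, and H8-O4 stands at 43% of its change in bond order. On the breaking side, O4-H4 stands at 70% of its change in bond order, and H8-N8 stands at 41% of its change in bond order.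

Does the hop of H4 from O4 to O5 run as one motion? Along the path O5-H4 and O4-H4 change together.

Where between the two ends does the saddle point lie? On average the four forming and breaking bonds stand at 57% of their change in bond order at the transition state, and the transition state is central. The link from the ring to its oxygen shows a C9-O5 bond order of 1.21 at the transition state.

Which partner gives up electrons on the way there? Partner A has given up 0.16 e of charge at the transition state, and partner B has taken up 0.16 e of charge at the transition state.

How high is the climb? Unless something else is named, an energy here is an electronic energy at ωB97M-V/def2-TZVP on geometries from B3LYP-D3(BJ)/ma-def2-SVP (with p functions on hydrogen) in a conductor-like polarizable continuum model of water, and a barrier is counted from the complex of the two partners; the geometries were optimised in that medium too. For this step the calculation gives a barrier of 16.7 kcal/mol in electronic energy above the complex of the two partners at ωB97M-V/def2-TZVP//B3LYP-D3(BJ)/ma-def2-SVP (with p functions on hydrogen) in a conductor-like polarizable continuum model of water.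

What does it cost to bend each partner into shape? The electronic distortion energy of partner A at B3LYP-D3(BJ)/ma-def2-SVP (with p functions on hydrogen) in a conductor-like polarizable continuum model of water, 17.4 kcal/mol, is smaller than that of partner B, 51.6 kcal/mol. Counted from the separated molecules, the 17.4 kcal/mol of electronic energy to distort partner A, the 51.6 kcal/mol of electronic energy to distort partner B and the electronic interaction energy of -59.6 kcal/mol between them add up to the barrier of 9.4 kcal/mol in electronic energy above the separated molecules at B3LYP-D3(BJ)/ma-def2-SVP (with p functions on hydrogen) in a conductor-like polarizable continuum model of water.

Where does the step end? It ends with a reaction energy of 4.3 kcal/mol in electronic energy between the minima at the two ends of the path at ωB97M-V/def2-TZVP//B3LYP-D3(BJ)/ma-def2-SVP (with p functions on hydrogen) in a conductor-like polarizable continuum model of water.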